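`N#CC[C:9]#[N+:5][S-:7].CC[C:2](C1CC1)=[O:6]`

The single change sits on C9: the cyanomethyl member starts from `N#CC[C:9]#[N+:5][S-:7]`, the methyl member from `C[C:9]#[N+:5][S-:7]`. Both meet the same partner, the ketone `CC[C:2](C1CC1)=[O:6]`. The reaction as drawn for the cyanomethyl member is `N#CC[C:9]#[N+:5][S-:7].CC[C:2](C1CC1)=[O:6]>>CC[C@@:2]1(C2CC2)[S:7][N:5]=[C:9](CC#N)[O:6]1`. Two bonds form: C9-O6 and S7-C2. O6-C2 drops to a single bond, C9-N5 drops from a triple to a double bond, and a ring closes through C2, S7, N5, C9 and O6. The varied group stands on C9, an atom that gains a bond, and it stays outside the new ring.

Two questions stand open. How high is each barrier? And what happens at C9-O6 and S7-C2 when the group on C9 is exchanged?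

Start with the barrier. For the energies below, the level is ωB97M-V/def2-TZVP//B3LYP-D3(BJ)/def2-SVP in the gas phase and the energies are given in electronic energy, unless something else is named; a barrier is counted from the separated molecules. In the calculation, from the cyanomethyl member to the methyl member the barrier in electronic energy above the separated molecules at ωB97M-V/def2-TZVP//B3LYP-D3(BJ)/def2-SVP in the gas phase goes up by 3.1 kcal/mol, from 4.7 kcal/mol to 7.8 kcal/mol. Beside this, the barrier in electronic energy above the separated molecules at B3LYP-D3(BJ)/def2-SVP in the gas phase for the methyl member, 5.2 kcal/mol, is higher than that for the cyanomethyl member, 2.0 kcal/mol.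

What do the two transition states look like at the bond on the changed atom? For the progress of each bond, the bond orders are of Wiberg's kind, in the IAO basis, at B3LYP-D3(BJ)/def2-SVP. The bond to take up now is C9-O6, the one that forms on C9. The optimised structures show lengths of 1.90 Å for C9-O6 and 2.71 Å for S7-C2 at the transition state of the cyanomethyl member, beside lengths of 1.92 Å for C9-O6 and 2.58 Å for S7-C2 at the transition state of the methyl member. The two members are about the same in the C9-O6 distance and the share of its change in bond order that C9-O6 has made, all at the transition state.

The question then passes to the other new bond, S7-C2, which joins S7 to the carbon C2 of the ketone. How long is it at the transition state, and how far has it come? S7-C2 at the transition state of the cyanomethyl member, 2.71 Å, is longer than that bond at the transition state of the methyl member, 2.58 Å. As for its progress, the share of its change in bond order that S7-C2 has made at the transition state of the cyanomethyl member, 32%, is smaller than that at the transition state of the methyl member, 38%.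

How evenly do the two new bonds run in the cyanomethyl member? At the transition state of the cyanomethyl member, C9-O6 and S7-C2 are about equally far along. And where on the path do the saddle points stand? The transition state is early in both members.

Where does the step end? The products are `CC[C@:2]1(C2CC2)[O:6][C:9](CC#N)=[N:5][S:7]1` and `CC[C@:2]1(C2CC2)[O:6][C:9](C)=[N:5][S:7]1`, each with the new ring and the varied group kept on C9. Computed for these two, the reaction energy in electronic energy between the separate, relaxed molecules of the two sides at ωB97M-V/def2-TZVP//B3LYP-D3(BJ)/def2-SVP in the gas phase for the cyanomethyl member, -42.8 kcal/mol, is lower than that for the methyl member, -35.9 kcal/mol.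

One question remains. Does the S7-C2 distance at the transition state go along with the barrier here?

In this pair the lower barrier in electronic energy above the separated molecules at ωB97M-V/def2-TZVP//B3LYP-D3(BJ)/def2-SVP in the gas phase goes with the longer S7-C2 distance at the transition state.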